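The forecaster thought first of charge on seeing `N1C(=NCC1)[C@@H]1CN(CC(C)(C)C)CC[N:3]1CC(C)(C)C.C[CH2:7][Br:9]>>CC(C)(C)CN1CC[N@+:3](CC(C)(C)C)([CH2:7]C)[C@H](C2=NCCN2)C1.[Br-:9]`.

In kind, the step is an SN2 attack on an alkyl halide by a tertiary amine.

Across the arrow, N3-C7 forms and C7-Br9 breaks.

What would the charge cost? The forecaster reasoned that two neutral molecules giving a separated cation and anion would have nothing to ease the growing charge, and it expected the barrier to be high for that reason.

What would the surroundings of N3 add? The forecaster judged that the neopentyl group, the ring and the neighbouring carbon with its imidazoline ring would shield the lone pair of N3. The forecaster expected the incoming ethyl group to push between these substituents at some cost. The forecaster assumed that joining two molecules would add a further free energy cost.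

And the geometry of the transition state? The forecaster reasoned that ionic character would have to build up before the energy could turn over. It expected C7-Br9 to be stretched for that reason. The forecaster expected N3-C7 to stay somewhat longer than a normal bond, and it thought the surrounding groups would keep it from getting shorter.

Now to the calculation.

The coordinates and energies come from the neural network potential OrbMol v2.

The zero is the separated molecules, with gas-phase free energy (298 K and 1 atm, Grimme's treatment of low modes), unless said otherwise.

How high does the barrier lie? The calculation arrives at a barrier of 44.2 kcal/mol. The path started from a single starting conformer.

The blind forecast of 37.0 kcal/mol for the barrier proved 7.2 kcal/mol too low.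

How do the reacting atoms line up? The optimised structure places them with N3-C7-Br9 at 162° in the transition state.

Next come bonding and charge. Charges and Wiberg bond orders stem from GFN2-xTB.

How far have the two bonds changed? The computed structure has an N3-C7 bond order of 0.36 at the transition state beside a C7-Br9 bond order of 0.51. Between the two molecules, the substrate has given up charge at the transition state, and the bromoethane has taken up charge at the transition state.

What of the lengths? For the bond to bromine, the computation returns C7-Br9 at 1.95 Å at the reactant end and a C7-Br9 distance of 2.54 Å at the transition state.

The guess of 2.55 Å for C7-Br9 came out 0.01 Å too long.

For the pair N3 and C7, the computed structures hold an N3-C7 distance of 1.52 Å in the path's last minimum and an N3-C7 distance of 2.01 Å at the saddle.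

The guess of 2.03 Å for N3-C7 lay 0.02 Å too long. The potential was built to copy ωB97M-V with def2-TZVPD.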